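How high is the barrier when an aniline nitrogen attacks an alkyne held on gold? The drawing gives the step: `[Au+:1]<-1(<-[P:3](c2ccccc2)(c2ccccc2)c2ccccc2)<-[C:2](C)#[C:4]1c1cc(cc(c1[NH2:5])Cl)S(=O)(Nc1sc(S(N)(=O)=O)nn1)=O>>[Au:1]([C:4]1=[C:2]([NH2+:5]c2c(cc(cc12)S(=O)(Nc1nnc(S(=O)(N)=O)s1)=O)Cl)C)<-[P:3](c1ccccc1)(c1ccccc1)c1ccccc1`. The step is the attack of an ortho heteroatom on an aryl alkyne bound to gold. At the start Au1 bears triphenylphosphine. The same gold atom holds C2 and C4 side-on. C2 carries a methyl group, and C4 is bonded to an aryl ring with the amino nitrogen N5 on the neighbouring ring carbon. That ring also bears a chlorine beside N5 and, opposite N5, a sulfonamide sulfur that leads to a thiadiazole ring with a sulfonamide of its own. By the drawing, C2-N5 forms while Au1-C2 breaks. In the end form, gold sits on C4 alone, and N5, with its hydrogens, belongs to a new ring fused to the aryl ring. Structures and energies come from OrbMol v2, a neural network potential. The system is a cation with one charge, treated without a counterion.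

The forecaster saw the drawing, the kind of step, the method and a note on the starting form, but no number. The forecaster took the phosphine-bearing gold centre for a moderate activator of the alkyne, standing well out of the way of the ring closure. It pictured gold slipping toward C4 as N5 attacked C2, with the phosphine simply staying opposite the carbon and tightening little. It judged N5 a poor nucleophile, its lone pair shared with a ring carrying an ortho chlorine and a para sulfonyl group. The rigid alkyne had to bend before N5 could reach C2, and the methyl on C2 seemed to hinder a little yet help that carbon carry positive charge. From this it expected a moderate barrier, higher than for a plain aniline. It then set the new carbon-nitrogen bond and the strong gold-vinyl bond against the lost alkyne pi bond, the lost aniline conjugation and a charge left on an acidic ammonium beside an electron-poor ring, and it judged the step slightly uphill. It reasoned that the weak nucleophile and near-neutral energetics placed the saddle point rather late.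

The calculation takes up the same step. OrbMol v2 approximates ωB97M-V/def2-TZVPD, and a small network trained at this level on like steps corrected the electronic energies. Zero-point energy is left out of the electronic energies. Counting starts at the starting form, with gas-phase electronic energy, save where noted. The calculation places a saddle point 18.0 kcal/mol above the start in electronic energy. A single initial conformer underlies the barrier. For the barrier in electronic energy the forecast was 19.0 kcal/mol, 1.0 kcal/mol too high. The step ends 1.3 kcal/mol above its start in electronic energy. On the end minus the start in electronic energy the forecaster named 3.0 kcal/mol, which is 1.7 kcal/mol too high. The profile also holds a return barrier of 16.7 kcal/mol in electronic energy. Alongside these stands 18.1 kcal/mol as the free energy of activation at 298 K and one atmosphere (Grimme's treatment of low modes), and the free energy of the step at 298 K comes to 5.1 kcal/mol. The correction enters the electronic energy only, and the thermal terms are the potential's own. The geometry begins with the new ring bond. C2-N5 goes from 2.27 Å at the saddle to 1.53 Å at the end. On C2-N5 at the saddle the forecaster offered 2.05 Å, which is 0.22 Å too short. Au1-C2 moves from 2.30 Å through 2.86 Å in the transition state to 3.14 Å. The guess of 2.62 Å for Au1-C2 at the saddle point turned out 0.24 Å too short. The metal and the alkyne carbons complete the picture. At the start Au1-C4 is 2.29 Å, at the saddle point 2.11 Å, at the end 2.07 Å. C4-C2 reads 1.26 Å at the transition state, against 1.22 Å at the start and 1.33 Å at the end. At the start the angle Au1-C4-C2 is 75°, at the saddle point 114°, at the end 134°. At the saddle point the angle P3-Au1-C4 is 168°, at the end 169°. The other steps of the cycle were not computed.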